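`O=[CH:2][NH:8]C[C:6](O)=[CH2:9]`

C2-C9 and N8-C6 have to be made and N8-C2 has to be broken in `O=[CH:2][NH:8]C[C:6](O)=[CH2:9]>>O=[CH:2][CH2:9][C:6]1(O)C[NH:8]1`: what happens at these atoms, and what barrier does the step have in two kinds of calculation?

A class here gathers steps in which the same bonds change; in this step a carbon-carbon bond forms, a carbon-nitrogen bond forms, a carbon-nitrogen bond breaks and a carbon-carbon double bond becomes a single bond; its fellow members are steps that start from one molecule, from two public data sets, recomputed here. The class takes in which changing bonds share an atom and leaves out all else in a structure; in size the members go up to 10 non-hydrogen atoms.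

The reactant `[CH2:9]=[C:6](O)C[NH:8][CH:2]=O` is a secondary formamide. The formyl carbon C2 bears the carbonyl oxygen and one hydrogen and is bonded to N8. N8 carries one hydrogen and a methylene group, and that methylene links it to C6. C6 bears a hydroxyl group and is double-bonded to C9, a terminal methylene carbon, so that end of the molecule is an enol. Along the chain, N8, the methylene carbon and C6 lie between C2 and C9.

In the step the formyl group passes from N8 to C9: N8-C2 breaks and C2-C9 forms. N8 takes C6 as a new partner in the same step, as N8-C6 forms, and C6-C9 drops to a single bond. At the saddle point C2, C9, C6 and N8 make up a ring of four atoms.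

The product `O=[CH:2][CH2:9][C:6]1(O)C[NH:8]1` is an aziridine, with a new three-membered ring of N8, C6 and the methylene carbon. C6 now bears the hydroxyl group and C9, and C2 is an aldehyde carbon on C9.

Gas phase, electronic energies, barriers from the minimum at the reactant end of the path; the geometries come from B3LYP-D3(BJ)/def2-SVP. -0.3 kcal/mol: by so much this step's barrier moves from B3LYP/def2-SVP, 70.6 kcal/mol, to B3LYP-D3(BJ)/def2-SVP, 70.3 kcal/mol. Eight of ten of the 182 steps of its class computed alike show a move between -1.8 kcal/mol and +0.2 kcal/mol, with a median of -0.7 kcal/mol: this step lies inside that span. A median move of -0.7 kcal/mol is less than the scatter around it: the allowance counts for more than the median; for a next step of this class computed alike, add the class's median to its barrier at B3LYP/def2-SVP and allow 1.1 kcal/mol either way for the barrier at B3LYP-D3(BJ)/def2-SVP: in the class itself that held for eight of ten or more of the steps. Left as it stands, this step's 70.6 kcal/mol at B3LYP/def2-SVP lies 0.3 kcal/mol from its barrier at B3LYP-D3(BJ)/def2-SVP; adding the median gives 69.9 kcal/mol and leaves 0.4 kcal/mol: within the allowance; here the barrier at B3LYP/def2-SVP taken as it is lies nearer than the sum. This step is itself among the 182 steps counted.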